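A forecaster was shown this step as a drawing, with the changing bonds marked and the setting of the calculation named: `c1c(C[C@@H](CC([C@H](Cc2ccc(cc2)Br)S)=O)[C@@]([O-:7])(OC)[NH+:10]2CCCC2)ccc(c1)Br.c1[c:4](=[O:2])[nH:3]ccc1>>S[C@@H](Cc1ccc(Br)cc1)C(C[C@@H]([C@@](OC)([N:10]1CCCC1)[OH:7])Cc1ccc(cc1)Br)=O.c1ccc[n:3][c:4]1[OH:2]`. The forecaster could see no energy, no length and no bond order.

The change drawn is a proton relay through 2-pyridone that turns a zwitterionic tetrahedral adduct into the neutral one.

The drawing itself offers plenty. The substrate has a central carbon that bears a methoxy group, O7 with a formal negative charge, and a saturated five-membered ring. The ring nitrogen N10 carries H10 and a formal positive charge. A long chain on the same carbon holds a ketone, a thiol group and two bromobenzyl groups, and none of its bonds stands among those that change. The pyridone has H3 on its ring nitrogen N3 and O2 on C4, right next to N3. Two bonds form, O7-H3 and H10-O2, and two break, N10-H10 and N3-H3. On the right of the arrow the adduct carries no formal charges, and O2 bears the former H10.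

The forecaster reasoned that separated charges would be very costly in the gas phase. It argued that neutralising them would release a lot of energy, and that the transition state should therefore be early. The forecaster expected the partners to need little reorganisation. It judged that the main cost would be the partial loss of the contacts between the partners and of the amide-like character of the pyridone. The forecaster inferred a figure for the barrier from these costs.

The forecaster pictured the two transfers as concerted but uneven. It reasoned that the alkoxide would be the strongest base present and that the pyridone would be fairly acidic, so H3 should move first. The forecaster argued that moving H10 first would create a protonated pyridone beside a bare alkoxide, and it judged that arrangement much less favourable. It thought that O2 would become a good acceptor only once N3 began to lose its proton, so H10 should move second. The forecaster expected more stretch in N3-H3 than in N10-H10 at the saddle. The forecaster guessed a figure for each of these two lengths.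

Now for the calculation itself.

A neural network potential named OrbMol v2 gave both energies and geometries.

Barriers count from the path's first minimum, as gas-phase electronic energy; in that minimum the molecules form a single complex.

For the proton relay as drawn the calculation returns a 3.8 kcal/mol barrier. The blind guess of 3.0 kcal/mol for the barrier proved 0.8 kcal/mol too low. Just one starting arrangement and conformer of the partners was followed.

For the step as a whole the energy balance is a -2.1 kcal/mol reaction energy from one end of the path to the other, the products staying together as one complex. At this level, and counted from complex to complex, the step releases less energy than the forecaster expected.

Next come the two new bonds, which show O7-H3 of length 0.99 Å at the path's end and H10-O2 at 1.00 Å at the product end. H10-O2 at the saddle, 1.50 Å, is longer than O7-H3, 1.17 Å.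

Bond orders are Wiberg's, computed with GFN2-xTB. The two forming bonds show O7-H3 with a bond order of 0.49 in the transition structure and H10-O2 with a bond order of 0.19. The two breaking bonds show N10-H10 with a bond order of 0.70 and N3-H3 with a bond order of 0.38. On the pyridone side the carbon-oxygen bond shows O2-C4 with a bond order of 1.38.

The proton on N10 shows N10-H10 at 1.04 Å at the path's reactant end, against N10-H10 at 1.09 Å at the transition state. The guess of 1.17 Å for N10-H10 lay 0.08 Å too long.

The proton on N3 shows an N3-H3 separation of 1.05 Å at the path's reactant end, against N3-H3 at 1.33 Å in the transition state. The forecast of 1.35 Å for N3-H3 proved 0.02 Å too long. The potential was fitted to ωB97M-V with def2-TZVPD. A fit to DFT on steps of this kind lowered the energy of the saddle point by three tenths of a kcal/mol. Zero-point energy is missing from the electronic energies, while a hydrogen moves in this step.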